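`[H]/N=[C:8]1\[O:3][CH2:9][C@@H:6]1O`

Bonds C6-C8, C9-O3, C6-C9 and O3-C8 all change in `[H]/N=[C:8]1\[O:3][CH2:9][C@@H:6]1O>>O[CH:6]=[CH2:9].N=[C:8]=[O:3]`: how high is the barrier of this step in two kinds of calculation, how does it stand among its class, and what is to be allowed on a next step of that class?

A carbon-carbon bond breaks, a carbon-oxygen bond breaks, a carbon-carbon single bond becomes a double bond and a carbon-oxygen single bond becomes a double bond: this pattern the step shares with the other members of its class, steps that start from one molecule, all from two public data sets, all recomputed alike. Of a structure only the changing bonds, and which of them have an atom in common, decide on membership; 9 non-hydrogen atoms is the largest member's size.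

The reactant `[H]/N=[C:8]1\[O:3][CH2:9][C@@H:6]1O` is a four-membered ring with one oxygen: C8 is bonded to O3 and C6, and C9 is bonded to O3 and C6. Outside the ring, C8 carries a double bond to a nitrogen that bears one hydrogen. C6 is a stereocentre with a hydroxyl group and one hydrogen, and C9 is a methylene group. C6-C8 and C9-O3 lie opposite each other in the ring and share no atom. C6-C8 breaks and C9-O3 breaks, and the one molecule becomes two. At the saddle point the reacting atoms form a ring of four atoms. New in ethenol `[CH2:9]=[CH:6]O` is the double bond C6-C9: C6 now bears the hydroxyl group and one hydrogen, C9 two hydrogens. New in isocyanic acid `N=[C:8]=[O:3]` is the double bond O3-C8: C8 now bears only this oxygen and the nitrogen, each by a double bond.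

Geometries from B3LYP-D3(BJ)/def2-SVP; on them electronic energies in the gas phase, barriers from the minimum at the reactant end of the path. 51.4 kcal/mol at M06-2X/def2-TZVP, 50.2 kcal/mol at ωB97M-V/def2-TZVP: this step's barrier moves by -1.2 kcal/mol between the two. That move has a median of -0.9 kcal/mol in its class (99 steps computed alike) and runs from -1.5 kcal/mol to +0.7 kcal/mol in eight of ten: this step lies inside that span. The class's median move, -0.9 kcal/mol, is smaller than the allowance, so it is the allowance that counts; for a next step of this class computed alike, add the class's median to its barrier at M06-2X/def2-TZVP and allow 1.6 kcal/mol either way for the barrier at ωB97M-V/def2-TZVP: eight of ten or more of the counted steps lay inside. Left as it stands, this step's 51.4 kcal/mol at M06-2X/def2-TZVP lies 1.2 kcal/mol from its barrier at ωB97M-V/def2-TZVP; with the median added the sum reads 50.5 kcal/mol and misses by 0.3 kcal/mol: within the allowance. This step belongs to the 99 steps counted.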